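`C[c:1]1[n:3][n:4][n:6](-c2ccc(-c3cccc(F)c3)cc2)[n:2]1`

Bonds to track, by label: C1-N3, N6-N4, C1-N2 and N4-N3, all in `C[c:1]1[n:3][n:4][n:6](-c2ccc(-c3cccc(F)c3)cc2)[n:2]1>>C[C:1]#[N+:2][N-:6]c1ccc(-c2cccc(F)c2)cc1.[N:3]#[N:4]`. The step drawn here, read from left to right, is a loss of dinitrogen from a 2,5-disubstituted tetrazole to a nitrile imine.

The reactant, `C[c:1]1[n:3][n:4][n:6](-c2ccc(-c3cccc(F)c3)cc2)[n:2]1`, is one molecule built on a five-membered ring of one carbon and four nitrogens. Going round that ring by label gives C1, N3, N4, N6, N2 and back to C1. C1 is the only ring carbon and carries a methyl group. N6 carries the aryl group: a benzene ring joined to N6 through one of its carbons, with a second benzene ring attached para to that link. The outer ring has one fluorine, meta to the bond between the two benzene rings. N2, N3 and N4 carry no substituent. Between the two substituted atoms, C1 and N6, the ring has N2 on one side and the pair N3 and N4 on the other.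

Two ring bonds break: C1-N3 and N6-N4. No new connection between atoms appears, as every pair bonded in the products is already bonded in the reactant. The ring opens into two fragments. The pair N3 and N4 becomes dinitrogen, `[N:3]#[N:4]`, with N4-N3 drawn as a triple bond. The other fragment, `C[C:1]#[N+:2][N-:6]c1ccc(-c2cccc(F)c2)cc1`, is an open chain in which C1 keeps its methyl group and C1-N2 is drawn as a triple bond. N2 bears a formal positive charge and is singly bonded to N6, which bears a formal negative charge and keeps the aryl group.

B3LYP-D3(BJ)/def2-SVP, gas phase, for energies, geometries and harmonic frequencies alike; in this class one molecule passes through the saddle point, and both barriers count from the reactant at its lowest located minimum. Vibrations keep half a quantum each even at absolute zero: the zero-point energy; its change on the way to the saddle point goes into the barrier. In electronic energy 38.7 kcal/mol, with zero-point energy 35.1 kcal/mol: this reaction's correction comes to -3.6 kcal/mol. Four in five of 197 counted reactions of the class show a correction from -3.9 kcal/mol to -3.6 kcal/mol, median -3.7 kcal/mol. A margin of 0.2 kcal/mol around the electronic barrier less 3.7 kcal/mol took in at least four in five of these reactions: keep it for a further reaction. For this reaction the median correction gives 35.0 kcal/mol, the computed barrier 35.1 kcal/mol: a gap of 0.1 kcal/mol, inside the margin.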